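Start with the groups that sit on the reacting atoms, and read them off the reaction as drawn: `CC(=O)c1ccc(/[CH:5]=[S+:2]/[O-:4])cc1.FC(F)(F)[C:7]#[C:6]C(F)(F)F>>CC(=O)c1ccc([C@@H:5]2[S:2][O:4][C:6](C(F)(F)F)=[C:7]2C(F)(F)F)cc1`. On C5 you find one hydrogen and a benzene ring, and that ring carries an acetyl group para to C5. On C6 you find one trifluoromethyl group, and on C7 you find another. As drawn, from left to right, this step is a 1,3-dipolar cycloaddition of a sulfine (a thiocarbonyl oxide) to an alkyne.

What does the sulfine bring to the step? It brings a chain of three atoms, C5, S2 and O4. C5 is double-bonded to S2, S2 bears a formal plus charge, and O4 bears a formal minus charge. And the alkyne? It brings two carbons, C6 and C7, joined by a triple bond, and each of them has its trifluoromethyl group as its one other neighbour. Swap the two labels on the alkyne and you draw the same molecule.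

Which end of the chain meets which carbon? As drawn, C5 meets C7, and O4 meets C6. Two bonds form, then: C5-C7 forms, and O4-C6 forms. What becomes of the bonds already there? Nothing breaks outright. C5-S2 drops to a single bond. C7-C6 goes from a triple bond to a double bond. S2-O4 is drawn as a single bond on both sides. The product is drawn with neither a plus nor a minus charge on S2 and O4.

What do you hold at the end? Follow the new ring round: from C5 to S2, from S2 to O4, from O4 to C6, from C6 to C7, and from C7 back to C5. C5 now has four different neighbours: its hydrogen, the benzene ring, S2 and C7. The product is drawn with one configuration at that carbon. C6 keeps its trifluoromethyl group and now holds O4. C7 keeps its trifluoromethyl group and now holds C5. The acetyl group is drawn the same on both sides of the arrow, and so is the benzene ring that carries it. At the saddle point the reacting atoms form a ring of five atoms.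

Energies are electronic, at B3LYP-D3(BJ)/def2-SVP in the gas phase, counted from the complex of the two partners; how far a bond has come means the share made of its change in Wiberg bond order between the path's two ends. This step's barrier is 10.9 kcal/mol and its reaction energy -59.8 kcal/mol. At the saddle point C5-C7 measures 2.38 Å (bond order 0.25) and O4-C6 measures 2.00 Å (bond order 0.34). 27%: so far, on the mean, the two forming bonds have come at the saddle point; over 405 steps of the class, computed alike, the median is 30%, and the middle eight tenths run from 28% to 31%: this step lies at the lower edge of that span, within a point of its end. Cut in two at their median reaction energy, -57.5 kcal/mol, these steps stand so: the more downhill half has its saddle points at a median of 29%, the other half at 30%: within a point of each other: in this class the two halves do not part; this step is of the more downhill half. Its class beside two others computed alike, in the order of their median reaction energies; each gives that median and the median of how far the bonds have come at the saddle points: this step's class, 405 steps: -57.5 kcal/mol, 30%; a [2+2] cycloaddition of a ketene with a carbonyl compound to a beta-lactone, 342 steps: -30.7 kcal/mol, 34%; an azide-tetrazole ring closure, 382 steps: +0.9 kcal/mol, 36%. A next step of this step's class has 2 points to allow for around the class's median: eight of ten or more of its steps keep within that. The def2-SVP basis is too small for the bonds of oxidised sulfur. On the same geometries the more reliable ωB97M-V/def2-TZVP gives this step a barrier of 16.7 kcal/mol and a reaction energy of -54.0 kcal/mol. At ωB97M-V/def2-TZVP the median reaction energy for this step's class would be about -50 kcal/mol in place of -57.5 kcal/mol. At ωB97M-V/def2-TZVP the median reaction energy for the azide-tetrazole ring closure would be about -5 kcal/mol in place of +0.9 kcal/mol, so over half of the steps counted for it are downhill, not uphill.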